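Question: in `COC(=O)C[C:6](=O)[O:7]/[CH:2]=[N:3]/C>>COC(=O)C[C:6](=O)[N:3](C)[CH:2]=[O:7]`, which bonds must be made and broken, and between which labelled atoms? The step drawn here, read from left to right, is a Mumm rearrangement. The bond N3-C6 must form and the bond O7-C6 must break. One bond forms and one breaks, and both have C6 as an end. Two further bonds change their order in the same step. C2-O7 rises to a double bond. C2-N3 drops to a single bond.

The reactant is an open chain with no ring. C2 carries one hydrogen, a double bond to N3 and a single bond to O7. N3 carries a methyl group beside that double bond, and it has no bond to C6. O7 links C2 to C6. C6 is a carbonyl carbon: it has a double bond to its own oxygen, a single bond to O7 and a single bond to a methylene carbon. That carbonyl oxygen carries no label, and its bond to C6 stands on neither side of the list of changes. The methylene carbon joins C6 to the carbonyl carbon of a methyl ester group, and this whole stretch is drawn alike on both sides of the arrow. The atoms N3, C2, O7 and C6 form one unbroken chain, so the new bond closes between two atoms of the same molecule.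

In the product, N3 bears three single bonds: to its methyl group, to C2 and to C6. C2 keeps its hydrogen and, with O7 as its oxygen, is the carbon of a formyl group. C6 keeps its carbonyl oxygen and its methylene carbon, and its third partner is N3.

Electronic energies in the gas phase, barriers from the reactant at its lowest located minimum; both levels on geometries from B3LYP-D3(BJ)/def2-SVP. Between M06-2X/def2-TZVP and ωB97M-V/def2-TZVP this step's barrier moves by -2.4 kcal/mol: from 26.4 kcal/mol to 24.0 kcal/mol. The class's own record, 96 steps computed alike: a median move of -2.5 kcal/mol, eight of ten from -2.9 kcal/mol to -2.1 kcal/mol: this step lies inside that span. A next step of this class computed alike: its barrier at M06-2X/def2-TZVP plus the class's median, give or take 0.4 kcal/mol, is what to expect at ωB97M-V/def2-TZVP: it held in eight of ten or more of these steps. On this step itself 26.4 kcal/mol with the median added gives 23.9 kcal/mol, 0.1 kcal/mol from the 24.0 kcal/mol at ωB97M-V/def2-TZVP: within that allowance; without the median added the miss is 2.4 kcal/mol; this step is one of the 96 steps counted.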